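What can be said with certainty before any calculation? All four paths start from the same two molecules, the diene `C[C:5](=[CH2:4])/[CH:7]=[CH:2]/Cl` and its partner `O=C(C(F)(F)F)[CH:9]=[CH2:3]`. On the diene, C4 is a methylene end, C5 carries the methyl group and C2 carries the chlorine. On the other molecule, C3 is a methylene end and C9 carries the carbonyl group with its trifluoromethyl group. Whatever the path, the product has a ring of six carbons. C5-C7 rises to a double bond, while C4-C5, C7-C2 and C3-C9 each drop to a single bond. In all four transition states the carbonyl group is s-cis to the C3-C9 double bond, and in each the reacting atoms form a ring of six atoms.

Where, then, do the paths part? Two new bonds form on every path, and the labels tell which. On path 1 and path 2, C4-C3 and C2-C9 form, and the carbon with the chlorine ends up next to the carbon with the carbonyl group: `C[C:5]1=[CH:7][C@@H:2](Cl)[C@@H:9](C(=O)C(F)(F)F)[CH2:3][CH2:4]1` on path 1, `C[C:5]1=[CH:7][C@H:2](Cl)[C@@H:9](C(=O)C(F)(F)F)[CH2:3][CH2:4]1` on path 2. On path 3 and path 4, C4-C9 and C2-C3 form, and C3 stands between those two carbons in the ring: `C[C:5]1=[CH:7][C@H:2](Cl)[CH2:3][C@H:9](C(=O)C(F)(F)F)[CH2:4]1` on path 3, `C[C:5]1=[CH:7][C@@H:2](Cl)[CH2:3][C@H:9](C(=O)C(F)(F)F)[CH2:4]1` on path 4. Within each pair the new bonds are the same, and the name differs: path 1 and path 3 are endo, path 2 and path 4 are exo. The two products of a pair differ in the arrangement at C2.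

Drawn structures give no heights and no distances, and three questions have to be answered by calculation. How far have the new bonds come at each transition state? What barrier does each path have from the common starting point? Which path, if any, comes out favoured?

For how far a bond has come, bond orders are Wiberg bond orders in the IAO basis, at B3LYP-D3(BJ)/def2-SVP. Start with path 1, whose saddle point shows C4-C3 at 2.05 Å and C2-C9 at 2.84 Å at the transition state of path 1, and the two forming bonds have made 28% of their change in bond order on average. Path 3 makes the other pair of bonds, and its saddle point shows C4-C9 at 2.53 Å and C2-C3 at 2.04 Å at the transition state of path 3; the two forming bonds have made 35% of their change in bond order on average. Path 2 is the exo partner of path 1, with C4-C3 at 2.00 Å and C2-C9 at 2.76 Å at the transition state of path 2; the two forming bonds have made 32% of their change in bond order on average. Path 4 is the exo partner of path 3, with C4-C9 at 2.46 Å and C2-C3 at 2.07 Å at the transition state of path 4; the two forming bonds have made 35% of their change in bond order on average.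

Distances alone give no energy, and the barriers need a common footing. The level is ωB97M-V/def2-TZVP//B3LYP-D3(BJ)/def2-SVP in the gas phase and the energies are given in electronic energy, unless something else is named; a barrier is counted from the separated molecules. From that footing the four transition states line up, in rising order of the barrier in electronic energy above the separated molecules at ωB97M-V/def2-TZVP//B3LYP-D3(BJ)/def2-SVP in the gas phase: path 1, 11.5 kcal/mol; path 3, 13.2 kcal/mol; path 2, 14.3 kcal/mol; path 4, 16.0 kcal/mol.

What may be said of the rivals on this evidence? Path 1 is favoured over path 3, of the paths computed. The size of that gap has to be stated too: the barrier in electronic energy above the separated molecules at ωB97M-V/def2-TZVP//B3LYP-D3(BJ)/def2-SVP in the gas phase of path 1 lies 1.7 kcal/mol below that of path 3. Against the exo paths, the barrier in electronic energy above the separated molecules at ωB97M-V/def2-TZVP//B3LYP-D3(BJ)/def2-SVP in the gas phase of path 1 lies 2.8 kcal/mol below that of path 2. The last comparison is with path 4: the barrier in electronic energy above the separated molecules at ωB97M-V/def2-TZVP//B3LYP-D3(BJ)/def2-SVP in the gas phase of path 4 lies 4.5 kcal/mol above that of path 1.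

What sets the transition states apart? A first thing to check is their place along the path: the transition state is early in all four paths. Which of the two new bonds has come further on each path? For the pairing of path 1 and path 2, at the transition state of path 1, C2-C9 is less advanced than C4-C3, and at the transition state of path 2, C2-C9 is less advanced than C4-C3. For the other pairing, C2-C3 is further along than C4-C9 at the transition state of path 3, and C2-C3 is further along than C4-C9 at the transition state of path 4. How evenly do the two bonds come along? Set side by side, in rising order of the synchronicity at the transition state: path 1, 0.40; path 2, 0.47; path 3, 0.64; path 4, 0.74.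

One question is left: what do the four products come to, measured from the two starting molecules? Side by side, in rising order of the reaction energy in electronic energy between the separate, relaxed molecules of the two sides at ωB97M-V/def2-TZVP//B3LYP-D3(BJ)/def2-SVP in the gas phase: path 4, -49.1 kcal/mol; path 3, -47.8 kcal/mol, and path 1, -47.6 kcal/mol, and path 2, -47.4 kcal/mol, about the same.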